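A: On seeing `c1(=O)n(cc(-c2nc(S(C)(=O)=O)nc(c2)C(F)(F)F)cc1)Cc1ccc(cc1)[C:6]#[CH:3].c1cc([N:9]=[N+:4]=[N-:2])ccc1OC>>FC(c1nc(nc(c1)-c1ccc(=O)n(c1)Cc1ccc(cc1)-[c:6]1[cH:3][n:9]([n:4][n:2]1)-c1ccc(OC)cc1)S(C)(=O)=O)(F)F` the forecaster thought that the triple bond should not be strongly activated.

B: What did it have to work with?

A: The forecaster was given the drawings, the bonds that change, the method and the questions, and no number. The reaction is a cycloaddition of an azide to a terminal alkyne that gives the 1,4-triazole.

B: Nothing from the pyrimidine on the alkyne?

A: The forecaster reasoned that the electron-poor pyrimidine stood too distant behind the pyridone and the methylene link. It expected almost no electronic effect on the triple bond. It argued that the methoxy group would help the azide only modestly.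

B: Where would that put the barrier?

A: The forecaster expected it to resemble the barrier of an ordinary aryl azide with phenylacetylene. It reasoned that the cost of bending both partners would dominate.

B: Anything on top of that?

A: The forecaster assumed that the large aromatic partners would gain attraction by lying together. It expected part of that attraction to be lost at the tightly oriented transition state. It concluded that the barrier should sit above the ordinary case.

B: And the two forming bonds?

A: The forecaster expected both to be long at the transition state. It reasoned that N2 had the larger orbital coefficient, which is mistaken for an azide's HOMO, though true of the LUMO. It mistakenly judged that N9 was less nucleophilic with its aryl group, when the substituted nitrogen is in fact an azide's nucleophilic end. It thought the aryl group on C6 would narrow the difference without reversing it. It expected C6-N2 to be the shorter bond and C3-N9 the longer one.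

B: What does the calculation say?

A: The source of coordinates and energies is OrbMol v2, which is a neural network potential. The potential was trained to match ωB97M-V/def2-TZVPD. A small network trained on similar steps at the potential's target DFT level corrected both geometries and energies. The zero is the two partners' complex, in gas-phase electronic energy. The substrate and the anisyl azide meet an activation barrier of 24.2 kcal/mol. The blind guess of 24.0 kcal/mol for the barrier proved 0.2 kcal/mol too low. One arrangement and conformer of the partners was followed, and a lower one is not ruled out.

B: And the energy of the whole step?

A: That comes to an energy change of -69.1 kcal/mol between the path's two minima.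

B: What do the bonds look like at the transition state?

A: Bond orders (Wiberg) and charges stem from GFN2-xTB. The structure carries a bond order of 0.26 for C3-N9 at the saddle and a bond order of 0.24 for C6-N2. The same structure has a bond order of 2.53 for C3-C6, a bond order of 1.44 for N9-N4 and a bond order of 2.10 for N4-N2.

B: And in the product?

A: In the product N9 bears the methoxyphenyl ring and C6 bears the other aryl ring, with a hydrogen on C3. Its geometry has a C3-N9 separation of 1.35 Å at the path's end and C6-N2 at 1.36 Å in the path's last minimum.

B: Then the forming bonds at the transition state, one at a time.

A: The calculation places C3-N9 at 2.10 Å at the saddle. The guess of 2.22 Å for C3-N9 was 0.12 Å too long.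

B: And the other bond?

A: C6-N2 in the transition structure, 2.19 Å, is longer than C3-N9, 2.10 Å. The blind guess of 2.08 Å for C6-N2 in the transition structure lay 0.11 Å too short.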